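Given `[CH:6]#[N+:2][NH-:4]` and `c1coc(C[C:3]#[CH:1])n1`, which carbon of the triple bond ends up on nitrogen?

Start with the drawings, the way you would before setting up any reaction. The small partner is a chain of three heavy atoms: C6 at one end, carrying a hydrogen and triple-bonded to N2, then N2 with the positive charge, then N4 at the other end with its hydrogen and the negative charge. The other partner has a five-membered ring holding oxygen and nitrogen. A methylene group stands on the ring carbon between those two heteroatoms, and the triple bond comes next. C3 is the inner carbon of that triple bond, attached to the methylene group, and C1 is the terminal carbon with its hydrogen.

Both ends of the small partner have to bond to the triple bond, and that closes a new five-membered ring. There are two ways to line the partners up, and for anyone who wants one building block, they give two different compounds.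

One way is drawn as `[CH:6]#[N+:2][NH-:4].c1coc(C[C:3]#[CH:1])n1>>c1coc(C[c:3]2[cH:6][n:2][nH:4][cH:1]2)n1`. Here C6-C3 and N4-C1 form, and the product is `c1coc(C[c:3]2[cH:6][n:2][nH:4][cH:1]2)n1`. Going round its new ring, the atoms read C3, C6, N2, N4, C1. The substituted carbon has carbon on both sides.

The other way is drawn as `[CH:6]#[N+:2][NH-:4].c1coc(C[C:3]#[CH:1])n1>>c1coc(C[c:3]2[nH:4][n:2][cH:6][cH:1]2)n1`. Here C6-C1 and N4-C3 form, and the product is `[cH:6]1[cH:1][c:3](Cc2ncco2)[nH:4][n:2]1`. Its new ring reads C3, N4, N2, C6, C1. The substituted carbon is now bonded directly to N4, which still carries its hydrogen.

The two products are isomers, and the same two partners feed both paths. Several things are open. How far have the new bonds come at each transition state? How high is each barrier? What else sets the two paths apart?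

One note on the yardstick for bond progress: by bond order is meant the Wiberg bond order in the IAO basis, at B3LYP-D3(BJ)/def2-SVP.

Take the substituted carbon at carbon path. The optimised structure has C6-C3 at 2.32 Å and N4-C1 at 2.42 Å at the transition state of the substituted carbon at carbon path. In the same structure, C6-C3 has covered 18% of the way to its product bond order, and N4-C1 has covered 16% of the way to its product bond order.

Now the substituted carbon at nitrogen path. Its saddle point has C6-C1 at 2.35 Å and N4-C3 at 2.36 Å at the transition state of the substituted carbon at nitrogen path. Here C6-C1 has covered 18% of the way to its product bond order, and N4-C3 has covered 16% of the way to its product bond order.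

Next come the energies, and both barriers start from one common zero, the two partners apart. The level is ωB97M-V/def2-TZVP//B3LYP-D3(BJ)/def2-SVP in the gas phase, the energies are given in electronic energy and a barrier is counted from the separated molecules, unless something else is named. Setting the two paths side by side, going from the substituted carbon at carbon path to the substituted carbon at nitrogen path lowers the barrier in electronic energy above the separated molecules at ωB97M-V/def2-TZVP//B3LYP-D3(BJ)/def2-SVP in the gas phase by 1.2 kcal/mol, from 8.2 kcal/mol to 7.0 kcal/mol. On those barriers, the substituted carbon at nitrogen path is favoured over the substituted carbon at carbon path, of the paths computed.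

What sets the two transition states apart? Does one new bond run ahead of the other on the carbon path? C6-C3 and N4-C1 are about equally far along at the transition state of the substituted carbon at carbon path. The same question goes to the nitrogen path, and in the calculation C6-C1 and N4-C3 are about equally far along at the transition state of the substituted carbon at nitrogen path. And where do the saddle points sit along their paths? The transition state is early in both paths.

What about the two isomers themselves? The reaction energy in electronic energy between the separate, relaxed molecules of the two sides at ωB97M-V/def2-TZVP//B3LYP-D3(BJ)/def2-SVP in the gas phase on the substituted carbon at carbon path, -111.5 kcal/mol, is higher than that on the substituted carbon at nitrogen path, -114.8 kcal/mol.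

One more pair of barriers belongs beside the first pair, from the method that supplied the geometries: the barrier in electronic energy above the separated molecules at B3LYP-D3(BJ)/def2-SVP in the gas phase on the substituted carbon at carbon path, 5.1 kcal/mol, is higher than that on the substituted carbon at nitrogen path, 2.1 kcal/mol.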